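The bonds to be made in `C#CCn1c(=O)c(/[CH:9]=[CH:4]/C(=O)/C=C(O)/C=C/c2ccc(O)c(OC)c2)cc2cc(C)ccc21.o1[cH:6][cH:7][cH:5][cH:2]1>>C#CCn1c(=O)c([C@H:9]2[C@H:4](C(=O)/C=C(O)/C=C/c3ccc(O)c(OC)c3)[C@@H:2]3O[C@H:6]2[CH:7]=[CH:5]3)cc2cc(C)ccc21` are C9-C6 and C4-C2, and no bond breaks outright. C9-C4, C6-C7 and C5-C2 each drop to a single bond, and C7-C5 becomes double. Read left to right, the step is a Diels-Alder reaction.

What sits on the reacting atoms? C9 carries the quinolinone ring, joined at the ring carbon next to its carbonyl group, and a propargyl group stands on the ring nitrogen. C4 carries a ketone carbonyl group, and the chain beyond it runs through an enol to a phenyl ring bearing hydroxy and methoxy groups. C6 and C2 are the furan carbons bonded to the ring oxygen, and in the product that oxygen bridges them. The two alkene carbons therefore bear different groups, whereas the furan carbons C6 and C2 bear only hydrogen. With that difference between C9 and C4, are the new bonds equally long at the saddle point, and how far have the other bonds changed there? Behind structures and energies stands OrbMol v2, which is a neural network potential. The potential was trained to match ωB97M-V/def2-TZVPD. Energies and geometries both include a correction from a small network trained on similar steps at the potential's target DFT level.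

For what follows, Wiberg bond orders and charges were taken from GFN2-xTB. C9-C6 at the transition state, 2.12 Å, is longer than C4-C2, 2.08 Å. Set beside these distances are a C9-C6 distance of 1.56 Å at the path's product end and a C4-C2 distance of 1.56 Å in the path's last minimum. Turning to the transition state, the new bonds show a bond order of 0.36 for C9-C6 at the saddle and a bond order of 0.38 for C4-C2. The alkene bond of the substrate has a bond order of 1.39 for C9-C4. Within the furan ring, the calculation places a bond order of 1.30 for C6-C7, a bond order of 1.29 for C5-C2 and a bond order of 1.56 for C7-C5.

Which partner gives up charge? The furan has given up electron density at the transition state, and the substrate has taken up electron density at the transition state.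

How large is the barrier, and where does the step finish? Counting starts at the partners' complex, in gas-phase electronic energy. For the forward step the computation yields a 26.1 kcal/mol barrier. The step closes with a -5.4 kcal/mol reaction energy, from one end of the path to the other. The barrier counts from a single arrangement and conformer of the partners, and a lower one is not ruled out. The carbonyl group on the alkene lies away from the diene (exo), and the other approach is not told here.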